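Which bonds change in `C[N+:9](C)(C)[N-:1][C:2](=[O:5])[c:3]1ccccc1Cl>>C[N:9](C)C.Clc1cccc[c:3]1[N:1]=[C:2]=[O:5]`, and what does each molecule on the two sides look like?

The bonds to make and break are these: C3-N1 forms, while C3-C2 and N1-N9 break. The step drawn here, read from left to right, is a Curtius-type rearrangement of an N-acyl aminimide, the carbon group passing from the acyl carbon to nitrogen as the tertiary amine leaves.

Start on the left with `C[N+:9](C)(C)[N-:1][C:2](=[O:5])[c:3]1ccccc1Cl`. N9 carries three methyl groups and a formal positive charge, and it is bonded to N1, which carries a formal negative charge. The two charges cancel, and the reactant is neutral overall. N1 has one further partner, the acyl carbon C2, and C2 bears a double bond to O5. The remaining bond of C2 goes to C3, a carbon of a benzene ring, and the ring carbon next to C3 carries a chlorine atom.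

On the right stand two molecules with no formal charges. One is trimethylamine, `C[N:9](C)C`, in which N9 holds its three methyl groups. The other is the aryl isocyanate `[O:5]=[C:2]=[N:1][c:3]1ccccc1Cl`. At C3, N1 takes the place of C2. C2-N1 rises to a double bond, and C2 stands between N1 and O5, doubly bonded to each. C2 has no bond to the ring here, and N1 has just two partners, C3 and C2.

Each reaction energy is taken between the separate, relaxed molecules of the two sides; the two levels differ in how the energy is computed, not in the structures: the geometries are those of B3LYP-D3(BJ)/def2-SVP; the comparison is of electronic energies in the gas phase. At M06-2X/def2-TZVP this step's reaction energy is -21.2 kcal/mol; at ωB97M-V/def2-TZVP it is -19.8 kcal/mol: a shift of +1.4 kcal/mol. Over 33 counted steps of this class, the same change of level shifts the reaction energy by +1.1 kcal/mol in the median, by +0.7 kcal/mol to +1.3 kcal/mol in eight of ten; this step is among those counted and lies over that span. For a further step in this class, the estimate of the reaction energy at ωB97M-V/def2-TZVP is the value at M06-2X/def2-TZVP plus 1.1 kcal/mol, usually to within 0.4 kcal/mol, that span's farthest reach from its median; the margin tells how well the one level can stand in for the other in this class, not how accurate either is. This step by the rule: -21.2 kcal/mol plus 1.1 kcal/mol comes to -20.1 kcal/mol; the calculation at ωB97M-V/def2-TZVP has -19.8 kcal/mol; the difference, 0.3 kcal/mol, is inside the margin; without the median shift the two values lie 1.4 kcal/mol apart; since the margin is the span's longer side, a step beyond the end nearer the median can still lie inside it.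

How often such an estimate holds was counted on some computed cases of the class; for further cases it may hold less often.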